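Seeing the bicyclic ketone, the forecaster reasoned that its one-carbon bridge would leave as carbon monoxide.

What exactly is drawn? The reactant is `[O:5]=[C:1]1[C@H:6]2CC[C@@H:7]1[CH:4]=[C:9]2C(F)(F)F`. C1 carries O5 and is joined to both C6 and C7. Those two carbons are linked on one side by two methylene groups and on the other by C9 and C4. The double bond lies between C4 and C9, and the trifluoromethyl group stands on C9, next to C6. The products are `[C-:1]#[O+:5]` and `FC(F)(F)[C:9]1=[CH:6]CC[CH:7]=[CH:4]1`, the latter a six-membered ring with two double bonds. The bonds C7-C1 and C6-C1 break, C7-C4 and C9-C6 each rise to a double bond, C1-O5 rises to a triple bond, and C4-C9 drops to a single bond.

What would such a step cost? The forecaster argued that it should cost less than a simple carbon-carbon homolysis. It reasoned that carbon monoxide would be a very stable fragment to release.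

Would the two breaking bonds stretch alike? The forecaster expected them to differ because the trifluoromethyl group stands on C9, beside C6. It reasoned that the group would favour stretching on its own side, and that C6-C1 should be the longer bond at the transition state. The forecaster thought both bonds should remain some way from broken, since C1 could keep considerable bonding to both bridgeheads while the diene was only partly formed.

And where on the path should the saddle point lie? The forecaster concluded that a strongly exothermic step with its bonds only partly stretched should pass through an early transition state.

What has to be settled before any height means something? The first thing to know is whether the route has a resting point along the way. The path runs in one stage.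

A height also needs a convention. The level is ωB97M-V/def2-TZVP//B3LYP-D3(BJ)/def2-SVP in the gas phase and the energies are given in electronic energy, unless something else is named; a barrier is counted from the minimum at the reactant end of the path.

How high is the climb, then? The calculation gives a barrier in electronic energy above the minimum at the reactant end of the path at ωB97M-V/def2-TZVP//B3LYP-D3(BJ)/def2-SVP in the gas phase that comes to 36.8 kcal/mol. The blind forecast of 20.0 kcal/mol for the barrier in electronic energy above the minimum at the reactant end of the path at ωB97M-V/def2-TZVP//B3LYP-D3(BJ)/def2-SVP in the gas phase lies 16.8 kcal/mol under the calculated value.

What separates the two ends of the step? The calculation puts the balance at a 4.1 kcal/mol reaction energy in electronic energy between the minima at the two ends of the path at ωB97M-V/def2-TZVP//B3LYP-D3(BJ)/def2-SVP in the gas phase. The guess of a strongly exothermic step does not hold at this level: the balance is less favourable than the forecaster expected.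

The geometry comes next, and it needs a starting point. The reactant has C7-C1 at 1.55 Å at the reactant end of the path and C6-C1 at 1.55 Å.

Where do these bonds stand at the top of the climb? The optimised structure has C7-C1 at 2.15 Å at the transition state. The forecast of 2.12 Å for C7-C1 is 0.03 Å shorter than the calculated value and counts as a hit. The second bond appears as C6-C1 at 2.07 Å. The forecast of 2.25 Å for C6-C1 is 0.18 Å longer than the calculated value. The guess that C6-C1 would be the longer of the two breaking bonds does not hold: it is the shorter.

A distance tells where the atoms stand. What is needed next is how much bonding remains. Charges are IAO charges and bond orders are Wiberg bond orders in the IAO basis, at B3LYP-D3(BJ)/def2-SVP. The bridge is still attached through C7-C1 with a bond order of 0.37 at the transition state and C6-C1 with a bond order of 0.41.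

What has happened in the ring meanwhile? The ring bonds appear as C7-C4 with a bond order of 1.41, C9-C6 with a bond order of 1.34 and C4-C9 with a bond order of 1.38. The departing fragment has C1-O5 with a bond order of 2.26.

Does the charge on the bridge carbon move as well? The pair to compare is 0.40 e on C1 at the reactant end of the path and 0.20 e on C1 at the transition state. For the bridgeheads, the same comparison begins with -0.16 e on C7 at the reactant end of the path and -0.11 e on C7 at the transition state. It goes on with -0.17 e on C6 at the reactant end of the path and -0.10 e on C6 at the transition state.

One question remains: how far along the reaction is this structure? C7-C1 stands at 59% of its change in bond order, and C6-C1 stands at 55% of its change in bond order. The two breaking bonds have made 57% of their change in bond order on average. The calculation also assigns this structure a synchronicity of 0.96 at the transition state. The blind forecast that the transition state would be early does not hold: this is a central transition state.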